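How far along its path does the saddle point of this ring opening lie, and does it stand with the rest of its class?

Begin at the reactant end of the path, before any bond has started to change. The step, with its reacting atoms labelled, is `CC[C@:7]1(F)[CH:5]=[CH:8][C:1]1=O>>CC/[C:7](F)=[CH:5]\[CH:8]=[C:1]=O`. The step drawn here, read from left to right, is an electrocyclic ring opening of a cyclobutenone to a vinylketene.

Take the left-hand structure atom by atom. It is a four-membered carbon ring made of C1, C8, C5 and C7. C1 carries the carbonyl oxygen through a double bond, and single bonds join it to its ring neighbours C8 and C7. C8 and C5 each carry one hydrogen, and the ring's carbon-carbon double bond joins them to each other. A single bond joins C5 to C7. C7 carries no hydrogen: it bears a fluorine atom and an ethyl group, and it is the one stereocentre drawn in the molecule.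

Now the right-hand structure. It is an open chain, with the fluorine atom and the ethyl group still on C7 and the oxygen still on C1. C7 and C5 are doubly bonded, C5 and C8 singly bonded, and C8 and C1 doubly bonded. C8, C1 and the oxygen make up the ketene end of the chain.

Lay the two structures side by side and the changes can be counted. One bond breaks: C1-C7, the single bond between the carbonyl carbon and the carbon with the fluorine atom. No new bond forms between atoms that were apart. The other three changes sit on bonds present at both ends. C1-C8 rises to a double bond. C5-C7 rises to a double bond. C8-C5 drops to a single bond. Every one of these four bonds is a ring bond of the reactant.

What stands at the two ends of the breaking bond? On one side is C1, which bears the oxygen and no hydrogen. On the other side is C7, with its fluorine atom and its ethyl group. So the two atoms that part are the two ring carbons that carry no hydrogen. Next to them lie C8 and C5, each with its hydrogen, and no bond of the ethyl group stands among those that change.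

A bond's progress is the share made of its change in Wiberg bond order from end to end of the path; the energies, electronic, in the gas phase, at B3LYP-D3(BJ)/def2-SVP, count from the minimum at the reactant end of the path. This step's barrier is 24.7 kcal/mol and its reaction energy -5.9 kcal/mol. The saddle point in numbers: C1-C7 2.10 Å (bond order 0.39). There the breaking bond has come 59% of its way; in its class, 632 steps computed alike, the median is 59% and eight of ten lie between 56% and 63%: this step lies inside that span. Up to a reaction energy of -1.5 kcal/mol, their median, these steps make up the half with the lower reaction energies, with saddle points at a median of 58%; the other half at 60%: in this class the bonds have come less far at the saddle points of the steps with the lower reaction energies; this step is of the half with the lower reaction energies. Three classes, computed alike and ordered by their median reaction energies, each with that median and, behind it, the median of how far the bonds have come at its saddle points: 3,848 steps of the kind a Diels-Alder reaction: -34.9 kcal/mol, 35%; 251 steps of the kind a [2+2] cycloaddition of two ketenes to a 4-alkylidene beta-lactone (the diketene type): -30.8 kcal/mol, 33%; this step's own class, 632 steps: -1.5 kcal/mol, 59%. Eight of ten or more of the steps of this step's class keep within 4 points of its median; allow for as much on a next step of the class; less far the lower that next step's reaction energy.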